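`CC/[N:8]=[N+:2](\C)[N-:9]C(C)=O.Br[C:4]#[CH:3]>>CC[N:8]1[N:2](C)[N:9](C(C)=O)[CH:3]=[C:4]1Br`

`CC(=O)[N-:9]/[N+:2](C)=[N:8]/C(F)F.Br[C:4]#[CH:3]>>CC(=O)[N:9]1[N:2](C)[N:8](C(F)F)[C:4](Br)=[CH:3]1`

One class holds both reactions shown: taken from left to right as drawn, either one is a 1,3-dipolar cycloaddition of an azimine to an alkyne.

The ethyl member and the difluoromethyl member hold the same alkyne on their left-hand sides, with bromine on C4 and hydrogen on C3, beside an azimine whose three nitrogen atoms form the chain N8, N2, N9. In each azimine, N2 bears a methyl group and a formal positive charge, N9 bears an acetyl group and a formal negative charge, and N8 is doubly bonded to N2. Each right-hand side is one molecule with no formal charges, and its ring of five atoms runs N8, N2, N9, C3, C4. The ring holds two bonds that are absent from the left-hand side: N8-C4 and N9-C3. No bond breaks as drawn. N8-N2 drops to a single bond, and C4-C3 drops from a triple to a double bond. The one group that is changed stands on N8: an ethyl group in the ethyl member, a difluoromethyl group in the difluoromethyl member. On the left-hand side, the group is attached directly to the doubly bonded N8. On the right-hand side, it is attached directly to the same atom, now a ring nitrogen bonded to N2 and C4.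

The four numbers rest on the structures optimised at B3LYP-D3(BJ)/def2-SVP; reaction energies are ranked with their signs, the more negative being the lower, and not ranked at 1.0 kcal/mol or less apart; neither the kind of energy nor the medium changes: each number is an electronic reaction energy in the gas phase; a reaction energy is, for both members, the difference between the separate, relaxed molecules of the two sides, left-hand side subtracted from right-hand side.

At B3LYP/def2-SVP, -62.4 kcal/mol is computed as the reaction energy of the ethyl member, -66.0 kcal/mol as that of the difluoromethyl member; the two differ by 3.6 kcal/mol, with the difluoromethyl member the lower.

The reaction energies at B3LYP-D3(BJ)/def2-SVP are -72.1 kcal/mol (the ethyl member) and -74.1 kcal/mol (the difluoromethyl member); the difference comes to 2.0 kcal/mol, and the lower value belongs to the difluoromethyl member.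

The difluoromethyl member's reaction energy less the ethyl member's equals the energy of an exchange on paper, in which the difluoromethyl member's reaction runs forwards and the ethyl member's backwards.

The step from B3LYP/def2-SVP to B3LYP-D3(BJ)/def2-SVP changes the reaction energy of the ethyl member by -9.7 kcal/mol and that of the difluoromethyl member by -8.1 kcal/mol; that takes the difference from -3.6 kcal/mol to -2.0 kcal/mol: a change of 1.6 kcal/mol.

Within the class (590 counted pairs from 390 reactions), the median sizes are 8.0 kcal/mol for the shift of a reaction energy and 0.5 kcal/mol for the change of a difference; in eight pairs out of ten the change stays at 0.9 kcal/mol or less; for the 477 pairs that can be ranked at B3LYP/def2-SVP, the ranking at B3LYP-D3(BJ)/def2-SVP is the same in 439, reversed in none and too close to call in 38; this pair was itself counted for the class.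

On a further pair from this class, take the difference at B3LYP-D3(BJ)/def2-SVP to be its value at B3LYP/def2-SVP: within 0.9 kcal/mol of that value eight times out of ten; of the 477 ranked pairs the ranking survives in 439; a difference changes by 0.5 kcal/mol in the median, a reaction energy on its own shifts by 8.0 kcal/mol: at least twice as much; what is measured is the change of level, not the error of either level.

This pair: a change of 1.6 kcal/mol in the difference, outside the 0.9 kcal/mol that covers eight pairs in ten; and the difluoromethyl member keeps the lower reaction energy from B3LYP/def2-SVP to B3LYP-D3(BJ)/def2-SVP.

How often such an estimate holds was counted on some computed cases of the class; for further cases it may hold less often.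

With the geometries unchanged, a better level, ωB97M-V/def2-TZVP, gives reaction energies of -70.0 kcal/mol for the ethyl member and -73.9 kcal/mol for the difluoromethyl member.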